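In `CCC[C@H:6]1[CH2:3][C:4](=O)[O:8]1`, C6 carries a propyl chain and one hydrogen, and it is bonded to the ring oxygen O8 and to the ring methylene C3. C3 bears two hydrogens and no other group, and it links C6 to the carbonyl carbon C4. C4 is bonded to O8 as well and carries the carbonyl oxygen, the one oxygen of the reactant that stands outside the ring. The reactant is a cyclic ester with a four-membered ring, and its single stereocentre is the carbon that bears the propyl chain. The reaction as drawn is `CCC[C@H:6]1[CH2:3][C:4](=O)[O:8]1>>CCC[CH:6]=[CH2:3].O=[C:4]=[O:8]`. Read from left to right, the ring comes apart into two neutral molecules, an alkene and carbon dioxide, and every heavy atom of the reactant reappears in one of them. The propyl chain stays on C6, and C6 and C3 are the two carbons of the alkene. C4 keeps both of its oxygens, the carbonyl oxygen and O8, and becomes the carbon of carbon dioxide. The four ring bonds divide into two pairs that alternate around the ring. C3-C4 breaks and C6-O8 breaks. C3-C6 rises to a double bond and O8-C4 rises to a double bond. No bond appears between atoms that were unconnected in the reactant, and no hydrogen changes its place. Which energy this reorganisation of the four ring bonds costs is the question that remains.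

Energies are electronic, at B3LYP-D3(BJ)/def2-SVP; the barrier is counted from the minimum at the reactant end of the path; each number in a solvent rests on single points at the gas-phase geometries and is set against the gas phase; 0.5 kcal/mol or less counts as about the same. The calculation finds a barrier of 36.0 kcal/mol in the gas phase for the passage from the ring to the two products. For acetonitrile, the conductor-like model lowers the barrier by 2.9 kcal/mol; SMD lowers it by 2.6 kcal/mol. For toluene, the conductor-like model lowers the barrier by 1.5 kcal/mol; SMD lowers it by 1.0 kcal/mol. In the conductor-like model the barrier comes out 1.4 kcal/mol lower in acetonitrile than in toluene. The charges are IAO charges. The labelled atoms, as drawn, are the methylene carbon C3, the carbonyl carbon C4, the propyl-bearing carbon C6 and the ring oxygen O8; at them C3-C4 and C6-O8 break, and C3-C6 and O8-C4 each rise to a double bond. At the transition state the labelled atoms bear 0.26 e more charge, signs aside, than at the reactant end of the path. Take 100 steps computed alike whose labelled atoms bear over 0.10 e more charge, signs aside, at the transition state: acetonitrile in the conductor-like model lowers the barrier in 64 of them, leaves it about the same in 20 and raises it in 16; this step is among the 64 with the lower barrier; in SMD acetonitrile lowers this step's barrier.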